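`O=c1o[cH:1][cH:3][c:4](-c2ccccc2)[cH:8]1.[CH:5]#[CH:6]>>O=C1O[C@@H:1]2[CH:3]=[C:4](c3ccccc3)[C@H:8]1[CH:5]=[CH:6]2`

`O=c1o[cH:1][cH:3][c:4](C(F)(F)F)[cH:8]1.[CH:5]#[CH:6]>>O=C1O[C@@H:1]2[CH:3]=[C:4](C(F)(F)F)[C@H:8]1[CH:5]=[CH:6]2`

As drawn, from left to right, either reaction is a Diels-Alder reaction of a 2-pyrone with an alkyne.

The single change between the two structures is the group on C4 of the pyrone: the phenyl member carries a phenyl ring there, the trifluoromethyl member a trifluoromethyl group. Each pyrone is a six-membered ring made up of the ring oxygen, the carbonyl carbon and the four carbons C1, C3, C4 and C8. C1 is bonded to the ring oxygen, and C8 is bonded to the carbonyl carbon. The partner in both reactions is the alkyne, with carbons C5 and C6, each bearing one hydrogen.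

Two bonds form, C8-C5 and C1-C6, and none breaks as drawn. C3-C1 and C8-C4 each drop to a single bond, C4-C3 rises to a double bond, and C5-C6 goes from a triple bond to a double bond. C4 forms no new bond of its own. It stands next to C8, so the changed group sits one atom away from a carbon that takes on a new bond.

The products are bicyclic lactones with C1 and C8 as bridgeheads. Three bridges of two atoms link them: the ring oxygen with the carbonyl carbon, C3 with C4, and C5 with C6. The phenyl ring or the trifluoromethyl group stays on C4, now an alkene carbon.

Every barrier below is an electronic energy in the gas phase; for either member a barrier is the height above the separated molecules; the energies at both levels rest on the geometries optimised at B3LYP-D3(BJ)/def2-SVP; two barriers that lie 1.0 kcal/mol or less apart count as too close to call.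

At B3LYP-D3(BJ)/def2-SVP the calculation gives 18.9 kcal/mol for the phenyl member and 17.7 kcal/mol for the trifluoromethyl member, a gap of 1.2 kcal/mol with the trifluoromethyl member as the lower.

For the phenyl member the barrier at B3LYP-D3(BJ)/def2-TZVP is 22.0 kcal/mol, for the trifluoromethyl member it is 20.7 kcal/mol: the two lie 1.3 kcal/mol apart, and the trifluoromethyl member has the lower barrier.

With the change of level the phenyl member's barrier moves by +3.1 kcal/mol and the trifluoromethyl member's by +3.0 kcal/mol; the trifluoromethyl member's barrier less the phenyl member's makes a gap of -1.2 kcal/mol before the change and of -1.3 kcal/mol after, a move of 0.1 kcal/mol.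

For the 550 pairs counted in this class, which 320 reactions make up, the median size of a barrier's move is 3.7 kcal/mol, that of a gap's move 0.6 kcal/mol; 1.0 kcal/mol or less is the move of eight gaps in ten; taken over the 355 pairs whose gap is called at B3LYP-D3(BJ)/def2-SVP: the same order at B3LYP-D3(BJ)/def2-TZVP in 307, the other order in none, too close to call in 48; this pair is among those counted.

For a further pair of this class, what the gap is at B3LYP-D3(BJ)/def2-SVP serves as the estimate at B3LYP-D3(BJ)/def2-TZVP, and eight of ten stay within 1.0 kcal/mol of that; the barriers themselves move at least twice as far: 3.7 kcal/mol in the median against 0.6 kcal/mol; what is counted is what the change of level does to a pair's gap, not the error of either level.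

With 0.1 kcal/mol, the move of this pair's gap lies within the allowance of 1.0 kcal/mol; and the order stands: the lower barrier is the trifluoromethyl member's at B3LYP-D3(BJ)/def2-SVP and at B3LYP-D3(BJ)/def2-TZVP.

How often such an estimate holds was counted on some computed cases of the class; for further cases it may hold less often.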